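`C[O-:8].C[C@H:1]([CH3:7])[Cl:4]`

Two bonds have to break and one has to form in this step: H7-C7 breaks, C1-Cl4 breaks, and O8-H7 forms. In the drawn structures C7-C1 rises to a double bond. The reactants are the methoxide ion `C[O-:8]`, whose O8 carries the formal negative charge, and the secondary chloride `C[CH:1]([CH3:7])[Cl:4]`, in which C1 bears Cl4 and the neighbouring methyl carbon C7 bears H7. The whole change reads `C[O-:8].C[C@H:1]([CH3:7])[Cl:4]>>C[OH:8].C[CH:1]=[CH2:7].[Cl-:4]`. The products are the alcohol `C[OH:8]`, the alkene `C=CC` and the chloride ion `[Cl-:4]`, so the negative charge that begins on O8 ends on Cl4. The located transition state has the shape called anti.

What the structures leave open is a matter of size. How high does this one saddle point lie above its starting materials? And does that height remain a single figure once the same geometries are evaluated with several functionals?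

Any answer needs a stated convention, and the one adopted for this case is as follows: unless something else is named, an energy here is an electronic energy at ωB97M-V/def2-TZVP on geometries from B3LYP-D3(BJ)/ma-def2-SVP (with p functions on hydrogen) in a conductor-like polarizable continuum model of acetonitrile, and a barrier is counted from the separated molecules; the geometries were optimised in that medium too.

Under that convention the calculation assigns to the step a 9.2 kcal/mol barrier in electronic energy above the separated molecules at ωB97M-V/def2-TZVP//B3LYP-D3(BJ)/ma-def2-SVP (with p functions on hydrogen) in a conductor-like polarizable continuum model of acetonitrile.

That figure belongs to one choice among the five levels applied to this system. The geometries, the medium, the kind of energy and the zero are kept as they are in what comes next, and the level alone is exchanged. What is shown is therefore a set of five values for one and the same stationary point, each of them a correct statement of its barrier within its own description. With the five set side by side, the barrier in electronic energy above the separated molecules in a conductor-like polarizable continuum model of acetonitrile, always with the saddle point and the minima on both sides as optimised at B3LYP-D3(BJ)/ma-def2-SVP (with p functions on hydrogen), comes to 4.3 kcal/mol at B3LYP-D3(BJ)/ma-def2-SVP (with p functions on hydrogen), 9.5 kcal/mol at M06-2X/def2-TZVP, 5.9 kcal/mol at PBE0-D3(BJ)/def2-TZVP, 8.6 kcal/mol at ωB97X-D/def2-TZVP and 9.2 kcal/mol at ωB97M-V/def2-TZVP.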